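Let us start with what sits on the reacting atoms. The dipole `Br[C:3]#[N+:1][O-:4]` carries a bromine on C3, then N1 with a formal positive charge and O4 with a formal negative one. In the alkene `C=CCOC(=O)[CH:5]=[CH2:8]`, C5 bears the ester group and C8 is a plain methylene end; the allyl double bond at the other end of the ester stays as it is. C3-C5 forms and O4-C8 forms, and the product `C=CCOC(=O)[C@@H:5]1[C:3](Br)=[N:1][O:4][CH2:8]1` is a ring of five atoms in which bromine and ester stand on neighbouring carbons. C5-C8 drops to a single bond, and C3-N1 drops from a triple to a double bond.

From the structures one would expect both new bonds to be made in a single transition state. The forecaster reasoned that the ester should pull electron density out of the alkene, and that bromine should make the dipole more reactive. It reasoned that the dipole carbon would sooner bond to the methylene end, so the orientation drawn here should cost something extra. It thought that additions of this kind to such alkenes should nevertheless be easy. For the reaction energy, the forecaster argued that trading two pi bonds for two sigma bonds should release a lot of energy, and that the lost conjugation of the ester should take a little back.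

Now we need a convention: what follows is electronic energy at ωB97M-V/def2-TZVP on geometries from B3LYP-D3(BJ)/def2-SVP in the gas phase wherever nothing else is named, with each barrier counted from the separated molecules. For the saddle point, with its five reacting atoms in a ring and the ester carbonyl s-cis to the reacting C5-C8 double bond, the calculation finds a barrier of 8.6 kcal/mol in electronic energy above the separated molecules at ωB97M-V/def2-TZVP//B3LYP-D3(BJ)/def2-SVP in the gas phase. On the height of that climb, the blind forecast of 14.0 kcal/mol for the barrier in electronic energy above the separated molecules at ωB97M-V/def2-TZVP//B3LYP-D3(BJ)/def2-SVP in the gas phase lies 5.4 kcal/mol over the calculated value. The blind forecast of -45.0 kcal/mol for the reaction energy in electronic energy between the separate, relaxed molecules of the two sides at ωB97M-V/def2-TZVP//B3LYP-D3(BJ)/def2-SVP in the gas phase lies 9.5 kcal/mol over the calculated value.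

We walk through the kinds of energy next. With zero-point energy we get a barrier of 9.3 kcal/mol in electronic energy with zero-point energy above the separated molecules at ωB97M-V/def2-TZVP//B3LYP-D3(BJ)/def2-SVP in the gas phase. The enthalpy version is a barrier of 8.5 kcal/mol in enthalpy above the separated molecules at ωB97M-V/def2-TZVP//B3LYP-D3(BJ)/def2-SVP in the gas phase. The free energy comes out as a barrier of 21.3 kcal/mol in free energy (harmonic, 1 atm) above the separated molecules at ωB97M-V/def2-TZVP//B3LYP-D3(BJ)/def2-SVP in the gas phase. The treatment after Grimme lets each vibration's entropy lie between that of a harmonic oscillator and that of a free rotor, closer to the rotor the softer the vibration, while zero-point energy and enthalpy stay harmonic. With it we have a barrier of 21.7 kcal/mol in free energy (low modes after Grimme, 1 atm) above the separated molecules at ωB97M-V/def2-TZVP//B3LYP-D3(BJ)/def2-SVP in the gas phase. Changing the standard state, the harmonic number becomes a barrier of 19.4 kcal/mol in free energy (harmonic, 1 M) above the separated molecules at ωB97M-V/def2-TZVP//B3LYP-D3(BJ)/def2-SVP in the gas phase.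

Then the same geometries at other levels: the barrier in electronic energy above the separated molecules in the gas phase, always with the saddle point and the minima on both sides as optimised at B3LYP-D3(BJ)/def2-SVP, comes to 3.8 kcal/mol at B3LYP-D3(BJ)/def2-SVP, 7.7 kcal/mol at M06-2X/6-31G(d), 6.1 kcal/mol at PBE0-D3(BJ)/def2-TZVP and 8.6 kcal/mol at ωB97M-V/def2-TZVP. As shifts, set against B3LYP-D3(BJ)/def2-SVP, M06-2X/6-31G(d)//B3LYP-D3(BJ)/def2-SVP raises the barrier, counted from the separated molecules, by 3.9 kcal/mol, both in electronic energy in the gas phase. Likewise, set against B3LYP-D3(BJ)/def2-SVP, PBE0-D3(BJ)/def2-TZVP//B3LYP-D3(BJ)/def2-SVP raises the barrier, counted from the separated molecules, by 2.3 kcal/mol, both in electronic energy in the gas phase.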